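The step is drawn as `C[C:7](=[O:8])[O:1][C@:3]1(CN(C[C@@H:6]1S(=O)(=O)c1ccc(cc1)C#N)S(=O)(c1ccc(Cl)cc1Cl)=O)CO>>[C:7](=[O:1])([OH:8])C.Clc1cc(Cl)c(cc1)S(=O)(N1C[C:3](=[C:6](C1)S(c1ccc(cc1)C#N)(=O)=O)CO)=O`. The reactant is built on a five-membered ring whose nitrogen carries a dichlorophenylsulfonyl group. On this ring, C3 bears the acetate oxygen O1 and a hydroxymethyl group. Its neighbour C6 bears H6 and an arylsulfonyl group, and the aryl ring of that group carries a cyano group. The acetate carbon C7 holds O1, the carbonyl oxygen O8 and a methyl group.

As drawn, the step is a loss of acetic acid from an acetate.

Which bonds have to change? O8-H6 forms, while O1-C3 and C6-H6 break. C7-O8 turns into a single bond, C7-O1 becomes double, and C3-C6 turns into a double bond.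

What would one expect from the groups around these atoms? The forecaster reasoned that the tertiary centre C3 could carry partial positive charge as O1 left. It reasoned that the arylsulfonyl group on C6 and the nearby sulfonamide nitrogen would offset part of that benefit. The forecaster judged H6 to be quite acidic next to the sulfone, and it expected easier proton transfer to the weakly basic O8. The forecaster expected O1-C3 to be strongly stretched at the transition state. The proton should be further along than in a simple alkyl acetate. The forecaster concluded that the barrier should lie near that of simple tertiary acetates.

How long are the bonds in question? The two that break begin as an O1-C3 distance of 1.44 Å in the path's first minimum and a C6-H6 distance of 1.09 Å at the path's reactant end. Against these stand O8-H6 at 1.10 Å and O1-C3 at 1.77 Å and C6-H6 at 1.54 Å in the transition structure. On the carbon-oxygen distance, the guess of 2.10 Å for O1-C3 is 0.33 Å longer than the calculated value. The forecast of 1.35 Å for C6-H6 is 0.19 Å shorter than the calculated value.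

How far has each bond changed? GFN2-xTB supplied the Wiberg bond orders. Around H6 the computation finds O8-H6 with a bond order of 0.58 at the transition state and C6-H6 with a bond order of 0.26. At the ring carbons the computed structure has O1-C3 with a bond order of 0.49 and C3-C6 with a bond order of 1.24. Around the acetate carbon stand C7-O8 with a bond order of 1.36 and C7-O1 with a bond order of 1.46.

How high does the barrier lie?

A neural network potential named OrbMol v2 provided the geometries and energies. The potential imitates ωB97M-V in def2-TZVPD. Each electronic energy carries a correction from a small network taught on similar steps at the potential's target DFT level. Gas-phase electronic energy is meant, measured from the minimum on the reactant side. The computation gives a 36.8 kcal/mol barrier. The blind guess of 38.0 kcal/mol for the barrier lies 1.2 kcal/mol over the calculated value. The path started from one initial conformer.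

Where does the step come out? Acetic acid and the ring alkene stand with a reaction energy of 6.6 kcal/mol between the minima at either end, where the products remain together as one complex. Zero-point energy is missing from the electronic energies, while a hydrogen moves in this step.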